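`c1ccc([C@H:6]2[CH:1]=[C:2](c3ccco3)[CH2:9][N:4]=[N:3]2)cc1`

The ring in both starting structures has six atoms: C6, C1, C2, C9, N4 and N3. A phenyl group sits on C6, the carbon bonded to N3. A furyl group sits on C2, which is double-bonded to C1. C9 is a methylene carbon between C2 and N4, and N3 and N4 are joined by a double bond. The phenyl group thus stands directly on a carbon that must lose its nitrogen, and the furyl group stands on the neighbour of C9, the other such carbon.

Which bonds change? C6-N3 and C9-N4 break, and N3 and N4 leave as dinitrogen. C9-C2 rises to a double bond, C1-C6 rises to a double bond, N3-N4 rises to a triple bond, and C2-C1 drops to a single bond.

What separates the paths? The bonds are the same on both, and the fork lies in the name of the diene that forms. The Z-alkene path starts from `c1ccc([C@H:6]2[CH:1]=[C:2](c3ccco3)[CH2:9][N:4]=[N:3]2)cc1` and gives `C=C(/C=C\c1ccccc1)c1ccco1`. The E-alkene path starts from `c1ccc([C@@H:6]2[CH:1]=[C:2](c3ccco3)[CH2:9][N:4]=[N:3]2)cc1` and gives `[CH2:9]=[C:2](/[CH:1]=[CH:6]/c1ccccc1)c1ccco1`. The two rings are drawn as mirror images, but either enantiomer can take either path.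

What would one expect from these structures? The forecaster reasoned that the groups would decide the matter. On the E-alkene path the phenyl group should lie flat and conjugate with the developing double bond between C6 and C1. On the Z-alkene path it would be forced inward against the furyl group (the forecaster's mistake, since the ring holds the furyl group pointing outward) and against the hydrogens on C9, and it would twist out of plane and lose that conjugation. The Z-alkene path would also have to pay for reaching its pseudoaxial arrangement from the lowest reactant minimum. The forecaster judged that both paths would be electronically the same nitrogen loss, and it expected nothing to offset that penalty. The forecaster expected that the E-alkene path would have the lower barrier, and it guessed a definite figure for the gap.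

Barriers are counted from the reactant at its lowest located minimum; unless something else is named they are given in electronic energy, in the gas phase, at ωB97M-V/def2-TZVP//B3LYP-D3(BJ)/def2-SVP. The blind forecast that the E-alkene path would have the lower barrier holds: the barrier in electronic energy above the reactant at its lowest located minimum at ωB97M-V/def2-TZVP//B3LYP-D3(BJ)/def2-SVP in the gas phase on the Z-alkene path, 15.7 kcal/mol, is higher than that on the E-alkene path, 11.0 kcal/mol. On the size of the gap, the blind forecast of 4.0 kcal/mol for the gap by which the E-alkene path would lie below the other, both barriers taken in electronic energy above the reactant at its lowest located minimum at ωB97M-V/def2-TZVP//B3LYP-D3(BJ)/def2-SVP in the gas phase, came out 0.7 kcal/mol too small, which counts as a hit.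

How do the two barriers stand from their common zero? The barrier in electronic energy above the reactant at its lowest located minimum at ωB97M-V/def2-TZVP//B3LYP-D3(BJ)/def2-SVP in the gas phase of the E-alkene path lies 4.7 kcal/mol below that of the Z-alkene path. The E-alkene path is favoured over the Z-alkene path, of the paths computed.

Where on the path do the saddle points stand? The bond orders are of Wiberg's kind, in the IAO basis and the charges are IAO charges, at B3LYP-D3(BJ)/def2-SVP. The transition state is early in both paths.

What do the two breaking bonds and their four end atoms do on each path? The two paths are about the same in the mean share of their change in bond order that the two breaking bonds have made, the charge on C9, the charge on C6, the charge on N3, the charge on N4 and the synchronicity, all at the transition state.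

How do the two sides of each reaction compare, the diene and dinitrogen against the ring? The reaction energy in electronic energy between the separate, relaxed molecules of the two sides at ωB97M-V/def2-TZVP//B3LYP-D3(BJ)/def2-SVP in the gas phase on the Z-alkene path, -35.0 kcal/mol, is higher than that on the E-alkene path, -36.7 kcal/mol.

The calculation carries a second pair of barriers, and the barrier in electronic energy above the reactant at its lowest located minimum at B3LYP-D3(BJ)/def2-SVP in the gas phase on the Z-alkene path, 9.7 kcal/mol, is higher than that on the E-alkene path, 6.4 kcal/mol.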